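How high is the barrier to turning the amide of this substituted pyrimidine about its carbonyl-to-nitrogen bond? The structure in question is this: `c1nc(n[c:7]([c:3]1[NH:1][C:6]([c:4]1oc(C#N)c[cH:5]1)=[O:2])N1CCC(CC1)C)N1CCN(C)CC1`. The step is a turn around the bond from carbon to nitrogen in an N-aryl amide. The axis is C6-N1, with the carbonyl carbon C6 at one end, bearing O2 and the furan carbon C4, and the amide nitrogen N1 at the other, bearing H1 and the pyrimidine carbon C3. The furan carries a nitrile on the carbon at the other side of its ring oxygen, while the pyrimidine carbon C7, neighbouring C3, carries a piperidine with a methyl group opposite its nitrogen, and the ring carbon between the pyrimidine nitrogens carries a piperazine with a methyl group on its far nitrogen. Behind the geometries and energies stands a neural network potential, OrbMol v2.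

The forecaster, seeing only the drawing and the motion, took C6-N1 to have partial double-bond character that was lost at the saddle point, when the nitrogen lone pair turned away from the carbonyl. H1 stood on the same side as O2, with the aryl ring beside the furan, and this start was judged the less favoured form of a secondary amide, lying above the end form with C3 on the oxygen side; the barrier from it was therefore placed below the figure usually quoted from the stable form of an anilide-like amide. The ortho piperidine was thought to twist the electron-poor pyrimidine out of the amide plane, and the amino groups to feed the ring with electrons, leaving the ring little power to compete for the lone pair. The nitrile-bearing furan was taken to make the carbonyl more demanding, which slightly strengthened the bond, while its own conjugation with the carbonyl was thought to offset this and to make up part of the loss at the transition state. At that saddle point the forecaster pictured a pyramidal nitrogen, an axis stretched toward a single-bond value and a slightly shortened carbonyl.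

The potential approximates ωB97M-V with def2-TZVPD. In the first minimum H1 stands on the side of O2, and in the second minimum C3 does. Barriers start from the starting form, in gas-phase electronic energy. The calculation finds a barrier of 14.7 kcal/mol. The path began from a single starting conformer. The end lies at -0.1 kcal/mol against the start, which counts as level. The guess of 14.0 kcal/mol for the barrier lay 0.7 kcal/mol too low. Just one of the two paths over the top was followed. The geometry along the path begins at the axis itself. C6-N1 runs from 1.36 Å in the first minimum to 1.44 Å in the transition state and to 1.36 Å in the second minimum. For the axis at the saddle point the guess, 1.44 Å, equals what was computed. In the first minimum the sum of the three bond angles at N1 is 360°, at the transition state about 335°, in the second minimum 360°. The dihedral angle O2-C6-N1-H1 reads 61° in the transition structure, against about 0° in the first minimum and about 170° in the second minimum. At the saddle point the dihedral angle O2-C6-N1-C3 comes to -65°; it is about 180° in the first minimum and about -5° in the second minimum. At the saddle point H1 and C3 straddle the carbonyl plane and lean toward O2. The rings attached at either end of the axis complete the picture. In the first minimum C6-C4 is 1.49 Å, at the saddle point 1.47 Å, in the second minimum 1.49 Å. The departure from flat about C6-C4 is about 5° in the first minimum, about 0° in the transition state and about 20° in the second minimum. The departure from flat about C3-N1 is about 75° in the first minimum, about 65° at the saddle point and about 75° in the second minimum.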